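The bonds to be made and broken are read from the atom labels of the step as drawn, `CC(C)(C)[C:6]#[N+:7][N-:8]C.Cl[C:4]#[CH:9]>>CC(C)(C)[c:6]1[n:7][n:8](C)[c:4](Cl)[cH:9]1`. As drawn, from left to right, this step is a 1,3-dipolar cycloaddition of a nitrile imine to an alkyne. Two bonds form, C6-C9 and N8-C4, and no bond breaks outright. C6-N7 and C9-C4 are drawn as triple bonds on the left and stand as ring bonds on the right. The nitrile imine `C[N-:8][N+:7]#[C:6]C(C)(C)C` is an open chain of three atoms, C6, N7 and N8, with a formal positive charge on N7 and a formal negative charge on N8. C6 carries a tert-butyl group and N8 a methyl group. The alkyne `[CH:9]#[C:4]Cl` is chloroethyne, in which C4 bears the chlorine atom and C9 the hydrogen atom. Each end of the chain takes one alkyne carbon: the end with the tert-butyl group meets the hydrogen-bearing carbon, and the end with the methyl group meets the chlorine-bearing carbon. The product is the neutral pyrazole `C[n:8]1[n:7][c:6](C(C)(C)C)[cH:9][c:4]1Cl`, whose ring of five atoms runs N8, N7, C6, C9, C4. The formal charges of the left side are absent from it. Both levels are run on one set of geometries, from B3LYP-D3(BJ)/def2-SVP; by reaction energy is meant the difference between the separate, relaxed molecules of the two sides; all energies are electronic energies in the gas phase. This step's reaction energy reads -117.3 kcal/mol at B3LYP-D3(BJ)/def2-SVP and -108.7 kcal/mol at B3LYP-D3(BJ)/def2-TZVP; the shift is +8.6 kcal/mol. For this class (384 counted steps), the same change of level shifts the reaction energy by +8.7 kcal/mol in the median, by +7.9 kcal/mol to +10.2 kcal/mol in eight of ten; this step is among those counted and lies inside that span. Given a further step of the class, add 8.7 kcal/mol to its reaction energy at B3LYP-D3(BJ)/def2-SVP to estimate the one at B3LYP-D3(BJ)/def2-TZVP, give or take 1.5 kcal/mol, as far as that span reaches from the median; the margin is on the shift between the two levels alone, not on how accurate either level is. On this step: -117.3 kcal/mol plus 8.7 kcal/mol gives -108.6 kcal/mol, where B3LYP-D3(BJ)/def2-TZVP gives -108.7 kcal/mol, 0.1 kcal/mol away, inside the margin.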